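What can I read off this step from its two sides, and what margin do I keep on a further step of its class?

Begin with the groups at the reacting atoms, which the drawing gives you directly: `FC(F)(F)[C:1]#[N+:8][S-:4].C/[CH:3]=[N:6]/c1ccccc1>>C[C@@H:3]1[S:4][N:8]=[C:1](C(F)(F)F)[N:6]1c1ccccc1`. The step drawn here, read from left to right, is a 1,3-dipolar cycloaddition of a nitrile sulfide to an imine.

On the left stand two molecules. The nitrile sulfide is a chain of three atoms: C1 carries a trifluoromethyl group and is triple-bonded to N8, and N8 is bonded to the terminal sulfur, S4. N8 has a formal positive charge and S4 a formal negative charge. The imine has a double bond between C3 and N6. C3 carries a methyl group and one hydrogen, and N6 carries a phenyl ring.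

On the right stands one molecule, a five-membered ring whose atoms run C3, S4, N8, C1, N6 and back to C3. Two bonds are new: C1-N6 joins the nitrile carbon to the imine nitrogen, and S4-C3 joins the sulfur to the imine carbon. No atom leaves its partner; what is gone is bond multiplicity. C1-N8, triple on the left, is a double bond on the right, and N6-C3 drops to a single bond. The product is drawn with no formal charges. C3 now holds four different substituents, namely methyl, hydrogen, S4 and N6, and the product is drawn as one configuration at that centre. N6 is now bonded to three carbons: C1, C3 and a carbon of the phenyl ring.

The geometries come from B3LYP-D3(BJ)/def2-SVP and stay the same at both levels; each reaction energy is taken between the separate, relaxed molecules of the two sides; all energies are electronic energies in the gas phase. For this step the calculation gives a reaction energy of -49.5 kcal/mol at M06-2X/def2-TZVP and of -54.4 kcal/mol at ωB97M-V/def2-TZVP: the reaction energy shifts by -4.9 kcal/mol. Over 69 counted steps of this class, the shift has a median of -4.5 kcal/mol, eight of ten from -5.3 kcal/mol to -3.7 kcal/mol; this step, one of those counted, lies inside that span. Given a further step of the class, the estimate of the reaction energy at ωB97M-V/def2-TZVP is the value at M06-2X/def2-TZVP less 4.5 kcal/mol; the margin is 0.8 kcal/mol (how far the span above reaches from its median); the margin tells how well the one level can stand in for the other in this class, not how accurate either is. Worked on this step, -49.5 kcal/mol less 4.5 kcal/mol makes -54.0 kcal/mol; at ωB97M-V/def2-TZVP the calculation gives -54.4 kcal/mol; the difference, 0.4 kcal/mol, is inside the margin.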